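`C/[N:7]=[CH:6]/[CH:4]=[C:5](/c1ccc(F)cc1)[CH3:8]`

The imine nitrogen N7 carries a methyl group, and its neighbour C6 carries a single hydrogen. Next along the chain comes C4, also with a single hydrogen, and at the far end C5 carries a fluorophenyl ring and the methyl carbon C8. H8 is one of the three hydrogens on C8. The reaction as drawn is `C/[N:7]=[CH:6]/[CH:4]=[C:5](/c1ccc(F)cc1)[CH3:8]>>C[NH:7]/[CH:6]=[CH:4]\[C:5](c1ccc(F)cc1)=[CH2:8]`.

As drawn, from left to right, this step is a [1,5] sigmatropic shift of hydrogen from a methyl group, cis to the imine carbon and facing the lone pair of nitrogen, to the nitrogen of a 1-azadiene, giving a dienamine.

Two bonds are drawn as changing at H8: H8-C8 breaks and H8-N7 forms. Along the chain, C8-C5 rises to a double bond, C5-C4 drops to a single bond, C4-C6 rises to a double bond and C6-N7 drops to a single bond. On the right of the arrow, N7 carries the former H8 beside its methyl group, and C8 stands as a methylene end on C5.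

From these structures one would expect a single cyclic transition state, with H8 shared between C8 and N7 and the pi system spread over the whole chain. The forecaster reasoned that the shift would pass through no intermediate and no charge-separated stage. It expected H8-C8 to break in step with the forming of H8-N7. The forecaster judged the trade of imine for dienamine to be close to thermoneutral; it concluded that the transition state should sit near the middle of the path. The forecaster reasoned that the geometry needed to bring H8 over the chain would cost energy. It also thought that the lone pair on N7 would help bind H8 and lower the barrier somewhat.

The level is B3LYP-D3(BJ)/def2-SVP in the gas phase, the energies are given in electronic energy and a barrier is counted from the minimum at the reactant end of the path, unless something else is named. Charges are IAO charges and bond orders are Wiberg bond orders in the IAO basis.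

Where do H8, C8 and N7 stand near the start of the stretch? The point at 4% of the stretch of the path in which the bonds change has an electronic energy at B3LYP-D3(BJ)/def2-SVP in the gas phase of 9.7 kcal/mol above the minimum at the reactant end of the path, with 1.94 Å for H8-N7 (bond order 0.05), 1.10 Å for H8-C8 (0.89).

How many stages does the path run in? The blind forecast that the path would run in one stage holds: the path runs in one stage.

Where does the transition state lie? 47% of the stretch of the path in which the bonds change lies before the transition state. The blind forecast that the transition state would be central holds: the two forming and breaking bonds have made 53% of their change in bond order at the transition state, on average: by that measure (under 40% early, over 60% late) it is central; where it lies on the way, in per cent of the stretch, is another measure.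

What of the two bonds at H8 at the transition state? At the transition state, H8-C8 and H8-N7 are about equally far along. H8-C8 has made half of its change by 46% of the stretch of the path in which the bonds change, and H8-N7 has made half of its change by 47% of that stretch. The blind forecast that the two bonds would change together along the path is left without a verdict here.

How high is the barrier? The climb comes out as a 29.4 kcal/mol barrier at ωB97M-V/def2-TZVP//B3LYP-D3(BJ)/def2-SVP in the gas phase, in electronic energy, above the minimum at the reactant end of the path. Next to it stands a 26.3 kcal/mol barrier at B3LYP-D3(BJ)/def2-SVP in the gas phase, in electronic energy, above the minimum at the reactant end of the path. The blind forecast of 33.0 kcal/mol for the barrier in electronic energy above the minimum at the reactant end of the path at B3LYP-D3(BJ)/def2-SVP in the gas phase came out 6.7 kcal/mol too high.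

Where do H8-N7 and H8-C8 stand at the last point of the stretch? The point at 99% of the stretch of the path in which the bonds change has an electronic energy at B3LYP-D3(BJ)/def2-SVP in the gas phase of 10.6 kcal/mol above the minimum at the reactant end of the path, with 1.02 Å for H8-N7 (bond order 0.83), 1.93 Å for H8-C8 (0.05).

The point at 99% of that stretch is not the path's end: its energy stands 6.3 kcal/mol above the minimum at the product end of the path. The calculation gives a reaction energy of 4.3 kcal/mol at B3LYP-D3(BJ)/def2-SVP in the gas phase, in electronic energy, between the minima at the two ends of the path. At this level and between these minima, the step is more uphill than the forecaster's guess of close to thermoneutral.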